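The forecaster could see the two drawn molecules, the drawn product, the atoms that react and the method that the calculation uses; it could see no energy, no distance and no bond order. The structures themselves say a good deal. To name the molecules, partner A is `N#CC[N:3]=[N+:1]=[N-:6]`, which bears N1, N3 and N6, and partner B is `[CH2:7]=[C:2](C)C(C)=O`, which bears C2 and C7. In partner A three nitrogen atoms stand in a row: N3 carries the cyanomethyl group, N1 is the middle atom with the formal positive charge, and N6 is the open end with the formal negative charge. In partner B the methylene carbon C7 is doubly bonded to C2, and C2 also carries a methyl group and the acetyl group. The product `CC(=O)[C@@:2]1(C)[CH2:7][N:3](CC#N)[N:1]=[N:6]1` is a ring of five atoms. To get there, N3-C7 forms and N6-C2 forms, and no bond of either molecule breaks. As drawn, C7-C2 drops to a single bond, and N3-N1 drops to a single bond as well. The whole change reads `N#CC[N:3]=[N+:1]=[N-:6].CC(=O)[C:2](C)=[CH2:7]>>CC(=O)[C@:2]1(C)[N:6]=[N:1][N:3](CC#N)[CH2:7]1`.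

From this the forecaster reasoned toward four guesses. It reasoned that the main interaction would be donation from a filled orbital of the three-nitrogen unit into the empty orbital of the conjugated ketone. The forecaster thought that this empty orbital would weigh most on the methylene carbon, and that the substituted nitrogen would be the nucleophilic end. The contact of N3 with C7 was therefore expected to be the tighter one at the saddle point. The contact of N6 with C2 should in the forecaster's view be the longer one, since that carbon ends up with four carbon or nitrogen neighbours. For the barrier the forecaster argued that additions of this kind to plain alkenes would be intrinsically slow, and that the help from the acetyl group would be only moderate. The s-cis arrangement was expected to keep the carbonyl group conjugated with the alkene. As to the place of the saddle point, the forecaster pictured both new contacts still beyond their final lengths but the carbons already pyramidal, and it concluded that the transition state would be central.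

The geometry comes before any energy. At the saddle point the reacting atoms form a ring of five atoms in the s-cis shape, and the path runs in one stage. On the side of the methylene carbon the optimised structure has an N3-C7 distance of 2.04 Å at the transition state, against an N3-C7 distance of 1.46 Å at the product end of the path. The blind forecast of 2.15 Å for N3-C7 at the transition state was 0.11 Å too long, which counts as a hit. On the side of the carbon that bears the methyl and acetyl groups, the saddle point shows an N6-C2 distance of 2.28 Å, against an N6-C2 distance of 1.50 Å at the product end of the path. For this second contact, the blind forecast of 2.35 Å for N6-C2 at the transition state was 0.07 Å too long, which counts as a hit.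

How much bonding do these distances carry? A convention is needed here: by bond order is meant the Wiberg bond order in the IAO basis, by charge the IAO charge, at B3LYP-D3(BJ)/def2-SVP. In these terms N3-C7 has made 40% of its change in bond order at the transition state, and N6-C2 has made 29% of its change in bond order. Within the two molecules the calculation finds a bond order of 1.47 for C7-C2, a bond order of 1.38 for N3-N1 and a bond order of 2.17 for N1-N6. For the pair of new bonds, on average the two forming bonds stand at 35% of their change in bond order. On the place of the saddle point along the path, the blind forecast that the transition state would be central does not hold: the saddle point is early.

There remains the height of the saddle point and the depth of the product. For the energies, what follows is electronic energy at PBE0-D3(BJ)/def2-TZVP on geometries from B3LYP-D3(BJ)/def2-SVP in the gas phase wherever nothing else is named, with each barrier counted from the separated molecules. Ring formation comes with a -32.3 kcal/mol reaction energy in electronic energy between the separate, relaxed molecules of the two sides at PBE0-D3(BJ)/def2-TZVP//B3LYP-D3(BJ)/def2-SVP in the gas phase. The climb to the saddle point comes out as a barrier of 14.2 kcal/mol in electronic energy above the separated molecules at PBE0-D3(BJ)/def2-TZVP//B3LYP-D3(BJ)/def2-SVP in the gas phase. Against that number, the blind forecast of 18.5 kcal/mol for the barrier in electronic energy above the separated molecules at PBE0-D3(BJ)/def2-TZVP//B3LYP-D3(BJ)/def2-SVP in the gas phase was 4.3 kcal/mol too high.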